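`O=[N+]([O-])c1ccc([C@@H:6]2[CH:9]=[CH:1][CH:3]=[CH:2]2)cc1`

Look at what sits on the reacting atoms. You have a five-membered carbon ring, and one of its atoms, C6, bears a hydrogen, H6, and a benzene ring with a nitro group in the para position. Here is the reaction as drawn: `O=[N+]([O-])c1ccc([C@@H:6]2[CH:9]=[CH:1][CH:3]=[CH:2]2)cc1>>O=[N+]([O-])c1ccc([C:6]2=[CH:9][CH:1]=[CH:3][CH2:2]2)cc1`.

As drawn, from left to right, this step is a [1,5]-sigmatropic hydrogen shift.

What does each ring atom carry in the reactant? C6 is the one saturated atom of the ring, with four single bonds: to H6, to a carbon of the benzene ring, to C9 and to C2. Its two ring neighbours, C9 and C2, each bear one hydrogen, and so do C1 and C3. C9 is double-bonded to C1, C2 is double-bonded to C3, and a single bond joins C1 to C3. So the reactant is a cyclopentadiene with its aryl group on the saturated carbon.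

Which bonds to hydrogen change? H6-C6 breaks and H6-C2 forms, so H6 ends up on a direct ring neighbour of the carbon that held it. And the ring bonds? C6-C9 rises to a double bond and C1-C3 rises to a double bond. C9-C1 drops to a single bond and C3-C2 drops to a single bond. The nitro group and the benzene ring keep their bonds as drawn, and the ring stays five-membered.

You now have `O=[N+]([O-])c1ccc([C:6]2=[CH:9][CH:1]=[CH:3][CH2:2]2)cc1`, a cyclopentadiene in which the aryl group stands on the double-bonded carbon C6 and C2 is a methylene carbon bearing the former H6 and its own hydrogen.

Counted from the reactant at its lowest located minimum: electronic energies, gas phase, geometries from B3LYP-D3(BJ)/def2-SVP throughout. From B3LYP/def2-SVP to B3LYP-D3(BJ)/def2-SVP this step's barrier goes from 22.1 kcal/mol to 23.0 kcal/mol: by +0.9 kcal/mol. The 502 steps of its class computed alike show -1.2 kcal/mol in the median for that change, eight of ten between -2.9 kcal/mol and +0.6 kcal/mol: this step lies over the upper end of that span. A next step of this class computed alike: its barrier at B3LYP/def2-SVP plus the class's median, give or take 1.8 kcal/mol, is what to expect at B3LYP-D3(BJ)/def2-SVP: it held in eight of ten or more of these steps. For this step the sum did not come within the allowance: 20.9 kcal/mol, 2.1 kcal/mol from its barrier at B3LYP-D3(BJ)/def2-SVP.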